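`COC[N:4]=[N+:6]=[N-:3].COC(=O)C[C:7]#[CH:2]`

Two bonds have to be made, N4-C2 and N3-C7, and as drawn none has to be broken outright. Let us put the whole reaction on the board: `COC[N:4]=[N+:6]=[N-:3].COC(=O)C[C:7]#[CH:2]>>COC[n:4]1[n:6][n:3][c:7](CC(=O)OC)[cH:2]1`. As drawn, from left to right, this step is a 1,3-dipolar cycloaddition of an azide to an alkyne.

Now we read the left side. The azide is a chain of three nitrogens: N4 carries the methoxymethyl group, N6 in the middle has the formal plus charge, and N3 at the outer end has the formal minus charge. The alkyne has its triple bond between C2 and C7. C2 bears a hydrogen, and C7 bears a methylene group joined to the methyl ester group. On the right side, N4 is bonded to C2 and N3 is bonded to C7. The chain and the alkyne carbons have closed into a ring of five atoms, with the methoxymethyl group still on N4 and the ester arm still on C7.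

We fix our terms on the board. For the energies, the setting, unless another is named: electronic energy, B3LYP-D3(BJ)/def2-SVP, the gas phase; a barrier is measured from the complex of the two partners. For the bonds, by bond order is meant the Wiberg bond order in the IAO basis, by charge the IAO charge.

The pairs to watch are N4 with C2 and N3 with C7. 2% into the stretch of the path in which the bonds change, the electronic energy at B3LYP-D3(BJ)/def2-SVP in the gas phase stands at 12.5 kcal/mol above the complex of the two partners; N4-C2 is 2.42 Å long (bond order 0.08), N3-C7 is 2.54 Å long (0.07).

Where on the path does the transition state lie? The transition state comes at 30% of the stretch of the path in which the bonds change. The calculation finds a 19.7 kcal/mol barrier at B3LYP-D3(BJ)/def2-SVP in the gas phase, in electronic energy, above the complex of the two partners for reaching it. Beside that stands a 23.7 kcal/mol barrier at ωB97M-V/def2-TZVP//B3LYP-D3(BJ)/def2-SVP in the gas phase, in electronic energy, above the complex of the two partners.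

In the optimised structure of the transition state, N4, N6, N3, C7 and C2 form a ring of five atoms. How do we rate this transition state, as early or as late? Early or late is judged here by the bond orders: on average the two forming bonds have come 23% of their way at the transition state (early under 40%, late over 60%), which makes it early; the place on the way, in per cent of the stretch, is a second measure. Which of the two new bonds has come further there? N4-C2 and N3-C7 are about equally far along at the transition state.

And across the path, do N4-C2 and N3-C7 change together or one after the other? Along the path N4-C2 and N3-C7 change together. Where does each of them reach the middle of its change? N4-C2 is half changed at 53% of the stretch of the path in which the bonds change, and N3-C7 is half changed at 55% of that stretch.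

Once again we look at N4-C2 and N3-C7. 48% into the stretch of the path in which the bonds change, the electronic energy at B3LYP-D3(BJ)/def2-SVP in the gas phase stands at 13.8 kcal/mol above the complex of the two partners; N4-C2 is 1.96 Å long (bond order 0.56), N3-C7 is 1.99 Å long (0.55).

The point at 48% of that stretch is not the path's end: its energy stands 81.9 kcal/mol above the minimum at the product end of the path. For the step as a whole, the calculation gives a -68.1 kcal/mol reaction energy at B3LYP-D3(BJ)/def2-SVP in the gas phase, in electronic energy, between the minima at the two ends of the path.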